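`[F:6][C:1][F:8].CC(C)(C(=O)C(F)(F)F)[C:2]#[CH:4]`

Two fluorine atoms, F6 and F8, sit on the carbene carbon C1 of `[F:6][C:1][F:8]`, while the alkyne carbon C2 of `CC(C)(C(=O)C(F)(F)F)[C:2]#[CH:4]` carries a quaternary carbon bearing two methyl groups and a trifluoromethyl ketone group. The whole step is drawn as `[F:6][C:1][F:8].CC(C)(C(=O)C(F)(F)F)[C:2]#[CH:4]>>CC(C)(C(=O)C(F)(F)F)[C:2]1=[CH:4][C@@:1]1([F:6])[F:8]`. The step drawn here, read from left to right, is an addition of a singlet carbene to an alkyne (a cyclopropene forms). The left side holds two separate molecules: difluorocarbene, whose carbon C1 is drawn with only two bonds, and a terminal alkyne, whose end carbon C4 bears one hydrogen atom. The two alkyne carbons are therefore unlike as drawn, with a hydrogen atom on C4 and a quaternary carbon on C2. The right side holds a single molecule, `CC(C)(C(=O)C(F)(F)F)[C:2]1=[CH:4][C@@:1]1([F:6])[F:8]`, a cyclopropene that contains every atom of both molecules on the left. Its three-membered ring consists of C1, C2 and C4. Two bonds are new on the product side, C1-C4 and C1-C2, and each joins the former carbene carbon to one alkyne carbon. C1 is thus drawn with four bonds on the right. The triple bond between C2 and C4 is gone, and the product has a double bond between these same two atoms. Each reaction energy is the difference between the separate, relaxed molecules of the two sides: what the product side has, less what the reactant side has; a single level serves throughout, B3LYP-D3(BJ)/def2-SVP in the gas phase, for geometries and harmonic frequencies too; in this class two molecules become one; each species counts as an ideal gas at 1 atm, 298.15 K. For this step the calculation gives a reaction energy of -57.3 kcal/mol in electronic energy and of -41.9 kcal/mol in free energy: its correction is +15.4 kcal/mol. By itself the entropy term is +12.5 kcal/mol: of two molecules' translation and rotation only one molecule's is left in the product; zero-point energy and thermal enthalpy make up the other +2.9 kcal/mol of the correction. Leaving the class aside and counting all 22,021 computed steps in which two molecules become one, none larger than 28 non-hydrogen atoms, the median of the corrections is +18.1 kcal/mol and four in five fall between +16.1 kcal/mol and +19.7 kcal/mol; without a class to go by, the estimate is the electronic reaction energy plus 18.1 kcal/mol, give or take 2.0 kcal/mol. The margin is too narrow for some kinds of joining, though, whose correction is only about 15 kcal/mol. In this one class 239 steps are counted: median correction +16.0 kcal/mol, four fifths of them between +15.2 kcal/mol and +16.9 kcal/mol; this step's own correction lies inside that range. With the class known, add 16.0 kcal/mol to a further step's electronic reaction energy to get the one in free energy, with a margin of 0.9 kcal/mol, that range's farthest reach from its median; neither margin says how accurate a reaction energy is at this level: each measures the spread of the correction. For this step the count of molecules alone leads to -39.2 kcal/mol, the calculation to -41.9 kcal/mol: a gap of 2.7 kcal/mol, outside the count's margin of 2.0 kcal/mol. By the class's rule the estimate is -57.3 kcal/mol plus 16.0 kcal/mol, or -41.3 kcal/mol: a gap of 0.6 kcal/mol to the computed -41.9 kcal/mol, inside that rule's margin of 0.9 kcal/mol; on this step the class's rule is the closer of the two. B3LYP-D3(BJ)/def2-SVP puts this step's electronic reaction energy too low: on the same geometries ωB97M-V/def2-TZVP gives -50.2 kcal/mol.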